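Notes to self on what "the barrier" means for this cycloaddition. Start from the drawings. The diene `CO[C:6]1=[CH:7]C[CH:3]=[CH:2]1` is a five-membered ring with a methoxy group on C6; C7 and C3 are its termini, and a methylene group links them. The partner `O=C[C:8](F)=[CH2:1]` carries a fluorine and an aldehyde group on C8, while C1 is a plain methylene end. C7-C1 forms and C3-C8 forms. C7-C6 drops to a single bond, C2-C3 drops to a single bond, C1-C8 drops to a single bond, and C6-C2 rises to a double bond. The product is `COC1=C[C@@H]2C[C@H]1C[C@]2(F)C=O`. The reacting atoms form a ring of six at the transition state, which is endo and has the aldehyde carbonyl group s-cis to the reacting C1-C8 double bond.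

The forecaster reasoned that the ring locks the diene in the shape needed for addition, and that the methoxy group should make it more reactive toward this partner. It mistook the pairing of C8 with C3 for the less well matched one (this orientation is the better matched, as it joins the diene's nucleophilic end, C7, to the electrophilic C1), and it expected a quaternary C8 to cost something as well. Weighing these, the forecaster expected a barrier somewhat above that of the unsubstituted parent pair. The forecaster argued that trading two pi bonds for two sigma bonds should release a lot of energy, which the quaternary centre would trim slightly.

Convention for everything below: the level is ωB97M-V/def2-TZVP//B3LYP-D3(BJ)/def2-SVP in the gas phase and the energies are given in electronic energy, unless something else is named; a barrier is counted from the separated molecules. The calculation gives a barrier in electronic energy above the separated molecules at ωB97M-V/def2-TZVP//B3LYP-D3(BJ)/def2-SVP in the gas phase that comes to 9.7 kcal/mol. On that number, the blind forecast of 13.5 kcal/mol for the barrier in electronic energy above the separated molecules at ωB97M-V/def2-TZVP//B3LYP-D3(BJ)/def2-SVP in the gas phase came out 3.8 kcal/mol too high. The blind forecast of -29.0 kcal/mol for the reaction energy in electronic energy between the separate, relaxed molecules of the two sides at ωB97M-V/def2-TZVP//B3LYP-D3(BJ)/def2-SVP in the gas phase came out 5.5 kcal/mol too high.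

Now the ladder of energy kinds for the same saddle point. With vibrations in, going from electronic energy to electronic energy with zero-point energy at B3LYP-D3(BJ)/def2-SVP in the gas phase raises the barrier, counted from the separated molecules, by 1.9 kcal/mol. The enthalpy of activation is the difference in enthalpy between the transition state and the starting molecules, thermal terms included. For this step, going from electronic energy to enthalpy at B3LYP-D3(BJ)/def2-SVP in the gas phase raises the barrier, counted from the separated molecules, by 1.2 kcal/mol. The next rung is a barrier in free energy (harmonic, 1 atm) above the separated molecules at ωB97M-V/def2-TZVP//B3LYP-D3(BJ)/def2-SVP in the gas phase that comes to 25.1 kcal/mol. Treating the low modes differently leads to a barrier in free energy (low modes after Grimme, 1 atm) above the separated molecules at ωB97M-V/def2-TZVP//B3LYP-D3(BJ)/def2-SVP in the gas phase that comes to 25.3 kcal/mol. Changing the standard state leaves a barrier in free energy (low modes after Grimme, 1 M) above the separated molecules at ωB97M-V/def2-TZVP//B3LYP-D3(BJ)/def2-SVP in the gas phase that comes to 23.4 kcal/mol.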